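Question: how high is the barrier of this allyl shift, and from where and at which level is it counted?

Answer. In the reactant `FC(F)(F)Oc1c[cH:5][cH:6][cH:10][c:1]1[O:4][CH2:2][CH:8]=[CH2:3]` the ring carbon C1 carries the ether oxygen O4, and O4 carries the allyl chain C2, C8, C3. One ring neighbour of C1 bears the trifluoromethoxy group. The other neighbour, C10, bears only a hydrogen. In the product `FC(F)(F)OC1=C[CH:5]=[CH:6][C@@H:10]([CH2:3][CH:8]=[CH2:2])[C:1]1=[O:4]` the C10-C3 bond forms and the O4-C2 bond breaks. C1-O4 rises to a double bond, and so does C2-C8, while C8-C3 drops to a single bond. Six labelled atoms, O4, C2, C8, C3, C10 and C1, make up the ring at the transition state, which has the boat shape.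

The forecaster reasoned that a boat arrangement should cost extra energy against the chair alternative. It reasoned that the trifluoromethoxy group would pull electron density out of the ring, and that this should make the climb somewhat steeper. The forecaster expected the product to lie above the reactant, since the ring would give up its cyclic conjugation. It thought that the new carbon-carbon bond and the carbonyl group would pay back part of that cost.

For the energies, the level is ωB97M-V/def2-TZVP//B3LYP-D3(BJ)/def2-SVP in the gas phase and the energies are given in electronic energy, unless something else is named; a barrier is counted from the reactant at its lowest located minimum. The saddle point then shows a barrier in electronic energy above the reactant at its lowest located minimum at ωB97M-V/def2-TZVP//B3LYP-D3(BJ)/def2-SVP in the gas phase that comes to 45.3 kcal/mol. On this height, the blind forecast of 38.0 kcal/mol for the barrier in electronic energy above the reactant at its lowest located minimum at ωB97M-V/def2-TZVP//B3LYP-D3(BJ)/def2-SVP in the gas phase came out 7.3 kcal/mol too low. A second starting point is the end of the path itself, which gives a barrier in electronic energy above the minimum at the reactant end of the path at ωB97M-V/def2-TZVP//B3LYP-D3(BJ)/def2-SVP in the gas phase that comes to 42.4 kcal/mol.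

Next the level is varied while the geometries stay: on the geometries optimised at B3LYP-D3(BJ)/def2-SVP, the saddle point's and those of the minima on both sides, the barrier in electronic energy above the reactant at its lowest located minimum in the gas phase comes to 37.6 kcal/mol at B3LYP-D3(BJ)/def2-SVP, 36.0 kcal/mol at B3LYP-D3(BJ)/def2-TZVP, 46.3 kcal/mol at ωB97X-D/def2-SVP, 45.1 kcal/mol at ωB97X-D/def2-TZVP and 45.3 kcal/mol at ωB97M-V/def2-TZVP. Against the geometry's own level, in electronic energy in the gas phase, the change from B3LYP-D3(BJ)/def2-SVP to B3LYP-D3(BJ)/def2-TZVP//B3LYP-D3(BJ)/def2-SVP lowers the barrier, counted from the reactant at its lowest located minimum, by 1.6 kcal/mol. With the other functional, in electronic energy in the gas phase, the change from B3LYP-D3(BJ)/def2-SVP to ωB97X-D/def2-SVP//B3LYP-D3(BJ)/def2-SVP raises the barrier, counted from the reactant at its lowest located minimum, by 8.6 kcal/mol, and in electronic energy in the gas phase, the change from B3LYP-D3(BJ)/def2-SVP to ωB97X-D/def2-TZVP//B3LYP-D3(BJ)/def2-SVP raises the barrier, counted from the reactant at its lowest located minimum, by 7.4 kcal/mol.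

What remains is the energy of the dienone relative to the ether. The blind forecast of 10.0 kcal/mol for the reaction energy in electronic energy between the separate, relaxed molecules of the two sides at ωB97M-V/def2-TZVP//B3LYP-D3(BJ)/def2-SVP in the gas phase came out 1.4 kcal/mol too low, which counts as a hit.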